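Note to self, so I can rebuild this one later. In `COC/[CH:9]=[N+:3]1\CCC(=O)[N-:5]1.C[N:2]=[CH2:7]>>COC[C@@H:9]1[N:3]2CCC(=O)[N:5]2[N:2](C)[CH2:7]1`, the bonds to make are C9-C7 and N5-N2. Nothing is drawn as breaking outright. C9-N3 drops to a single bond. C7-N2 drops to a single bond too. The ring molecule `COC/[CH:9]=[N+:3]1\CCC(=O)[N-:5]1` brings C9, N3 and N5, with N3 and N5 bonded to each other inside a ring of five atoms, and the methoxymethyl group stands on C9. The partner `[CH2:7]=[N:2]C` brings C7 and N2, with the methyl group on N2. Formal charges sit on N3, positive, and N5, negative; the product `COC[C@H]1CN(C)N2C(=O)CCN12` carries neither.

As drawn, from left to right, this step is a 1,3-dipolar cycloaddition of an azomethine imine to an imine. This way round is one of two ways in which these two partners could add; calculation alone does not settle which way such partners take in an experiment.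

The saddle point in these notes is the exo one, with the methyl group on N2 pointing away from N3, the dipole's middle atom, and the reacting atoms form a ring of five atoms. How high is the climb to it? What does "the barrier" mean when one saddle point can be quoted in several kinds of energy? And where does the path end relative to its start?

Convention for these notes: energies are given in electronic energy at ωB97M-V/def2-TZVP//B3LYP-D3(BJ)/def2-SVP in the gas phase and a barrier is counted from the separated molecules, unless something else is named. The starting number for this saddle point is a 14.8 kcal/mol barrier at ωB97M-V/def2-TZVP//B3LYP-D3(BJ)/def2-SVP in the gas phase, in electronic energy, above the separated molecules. The next rung of the ladder is a 16.6 kcal/mol barrier at ωB97M-V/def2-TZVP//B3LYP-D3(BJ)/def2-SVP in the gas phase, in electronic energy with zero-point energy, above the separated molecules. The rung after that is a 15.7 kcal/mol barrier at ωB97M-V/def2-TZVP//B3LYP-D3(BJ)/def2-SVP in the gas phase, in enthalpy, above the separated molecules. Written as a shift, the barrier, counted from the separated molecules, moves by 0.9 kcal/mol when enthalpy takes the place of electronic energy at B3LYP-D3(BJ)/def2-SVP in the gas phase: the two values count as about the same.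

The free energy of activation is the Gibbs energy of the saddle point minus the Gibbs energy of the separated starting molecules, both taken at the same temperature and standard state. That brings me to a 29.5 kcal/mol barrier at ωB97M-V/def2-TZVP//B3LYP-D3(BJ)/def2-SVP in the gas phase, in free energy (harmonic, 1 atm), above the separated molecules. Written as a shift, the barrier, counted from the separated molecules, rises by 14.7 kcal/mol when free energy (harmonic, 1 atm) takes the place of electronic energy at B3LYP-D3(BJ)/def2-SVP in the gas phase. The treatment of the low modes is the next thing to vary, and it gives a 29.7 kcal/mol barrier at ωB97M-V/def2-TZVP//B3LYP-D3(BJ)/def2-SVP in the gas phase, in free energy (low modes after Grimme, 1 atm), above the separated molecules. The standard state is the final rung, and the harmonic treatment there comes to a 27.6 kcal/mol barrier at ωB97M-V/def2-TZVP//B3LYP-D3(BJ)/def2-SVP in the gas phase, in free energy (harmonic, 1 M), above the separated molecules. The low-mode version of that figure is a 27.8 kcal/mol barrier at ωB97M-V/def2-TZVP//B3LYP-D3(BJ)/def2-SVP in the gas phase, in free energy (low modes after Grimme, 1 M), above the separated molecules.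

Now for where the step leads. The computed path has a -10.3 kcal/mol reaction energy at ωB97M-V/def2-TZVP//B3LYP-D3(BJ)/def2-SVP in the gas phase, in electronic energy, between the minima at the two ends of the path. The calculation finds a -5.1 kcal/mol reaction energy at B3LYP-D3(BJ)/def2-SVP in the gas phase, in electronic energy, between the minima at the two ends of the path.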